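The forecaster thought at once of a fragmentation, one chain splitting into an alkene and a formyl compound. I start there too, and I read the structures before anything else.

The reactant is `C=NC(=O)CCN`, with labels `C=N[C:3](=O)[CH2:5][CH2:9]N`. C3 is the carbonyl carbon. It carries the oxygen and the imine nitrogen. C5 is the methylene next to it. C9 comes next along the chain and bears the amino group and H9. The products are `C=CN` and `C=NC=O`.

What has to happen? C9-H9 breaks. C3-H9 forms. C5-C3 breaks. C5-C9 rises to a double bond. The reacting atoms are H9, C9, C5 and C3, and they form a ring of four atoms at the transition state. The hydrogen goes to carbon and leaves the oxygen alone. I commit to that reading and move on.

Now the forecast, step by step. The forecaster reasoned that a four-centre hydrogen shift should be costly, because the hydrogen would have to bridge two carbons with poor overlap. It reasoned that the amino group on C9 should let the hydrogen leave in a hydride-like way toward C3. The forecaster thought that the carbonyl carbon, joined to the imine nitrogen, should accept it readily. This polarity was expected to take something off the cost of the shift, but the forecaster still expected an expensive step. For the geometry, the forecaster pictured the hydrogen roughly midway between C9 and C3, so that C9-H9 would be stretched but still within reach. It reasoned that C5-C3 should be considerably elongated, since the alkene and the carbonyl group could relax only once that bond had largely gone. The forecaster concluded that the transition state would be central.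

That is the whole expectation. Now I turn to the optimised structures.

I take the hydrogen's old bond as my starting question. The reactant has C9-H9 measuring 1.11 Å at the reactant end of the path, and the saddle point has C9-H9 measuring 1.81 Å at the transition state. On this distance, the forecast of 1.40 Å for C9-H9 came out 0.41 Å too short. Where is the hydrogen relative to its new partner? C3-H9 at the transition state, 1.28 Å, is shorter than C9-H9, 1.81 Å. For scale, the finished formyl bond appears as C3-H9 measuring 1.11 Å at the product end of the path.

Next the carbon-carbon bond that has to go. I find C5-C3 measuring 1.51 Å at the reactant end of the path, and then C5-C3 measuring 1.58 Å at the transition state. The forecast of 2.15 Å for C5-C3 came out 0.57 Å too long.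

Lengths are one measure. Bond orders are another, and I need a convention for them: bond orders are Wiberg bond orders in the IAO basis and charges are IAO charges, at B3LYP-D3(BJ)/def2-SVP. The hydrogen's two bonds come as C9-H9 with a bond order of 0.19 at the transition state and C3-H9 with a bond order of 0.62. The chain bonds come as C5-C3 with a bond order of 0.86 and C5-C9 with a bond order of 1.03. How far has each bond travelled? C9-H9 has made 79% of its change in bond order, and C3-H9 has made 69% of its change in bond order. C5-C3 has made 13% of its change in bond order.

What about the sequence along the path? Along the path C9-H9 and C3-H9 change together. Along the path C9-H9 changes before C5-C3. And the path runs in one stage.

I also look at the charges, each atom beside its own starting value. The hydrogen carries 0.09 e on H9 at the reactant end of the path and 0.00 e on H9 at the transition state. Its old carbon has -0.11 e on C9 at the reactant end of the path and 0.11 e on C9 at the transition state. Its new carbon has 0.44 e on C3 at the reactant end of the path and 0.31 e on C3 at the transition state.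

Now the position of the saddle point as a whole. On average the three forming and breaking bonds stand at 54% of their change in bond order. As to where that puts it, the blind forecast that the transition state would be central holds: the transition state is central.

Only the energies remain. The convention comes before any of them: energies are given in electronic energy at ωB97M-V/def2-TZVP//B3LYP-D3(BJ)/def2-SVP in the gas phase, unless something else is named, and a barrier is counted from the minimum at the reactant end of the path. Going from the reactant to the two fragments comes with a 22.0 kcal/mol reaction energy in electronic energy between the minima at the two ends of the path at ωB97M-V/def2-TZVP//B3LYP-D3(BJ)/def2-SVP in the gas phase. How high is the pass between them? The calculation finds a 64.5 kcal/mol barrier in electronic energy above the minimum at the reactant end of the path at ωB97M-V/def2-TZVP//B3LYP-D3(BJ)/def2-SVP in the gas phase. For the height, the blind forecast of 65.0 kcal/mol for the barrier in electronic energy above the minimum at the reactant end of the path at ωB97M-V/def2-TZVP//B3LYP-D3(BJ)/def2-SVP in the gas phase came out 0.5 kcal/mol too high, which counts as a hit.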